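`C[C:1]#[N+:7][CH2-:8].[CH2:3]=[O:6]`

What does one methyl group on C3 change in this ring-forming step?

The single change is on C3, the carbonyl carbon: the partner `C=O` becomes `CC=O`, with a methyl group in the place of one hydrogen. Everything else stays as it was, including the other molecule, `[CH2-][N+]#CC`. Read the hydrogen member as drawn, `C[C:1]#[N+:7][CH2-:8].[CH2:3]=[O:6]>>C[C:1]1=[N:7][CH2:8][O:6][CH2:3]1`, and then the methyl member, `C[C:1]#[N+:7][CH2-:8].C[CH:3]=[O:6]>>C[C:1]1=[N:7][CH2:8][O:6][C@H:3]1C`.

Follow the labels. C1, the carbon of the triple bond, binds C3, and C1-C3 is a new bond. At the other end, C8, the methylene end, binds O6, and C8-O6 is the second new bond. C3-O6 drops to a single bond, and C1-N7 drops to a double bond. The product holds a ring of five atoms: C1, N7, C8, O6 and C3. The methyl group sits directly on an atom that gains a bond.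

Three things are open. What happens to the barrier? How far has each new bond come at the transition state? Where does the step end?

For the energies, what follows is electronic energy at ωB97M-V/def2-TZVP on geometries from B3LYP-D3(BJ)/def2-SVP in the gas phase wherever nothing else is named, with each barrier counted from the separated molecules. As for the barrier, from the hydrogen member to the methyl member the barrier in electronic energy above the separated molecules at ωB97M-V/def2-TZVP//B3LYP-D3(BJ)/def2-SVP in the gas phase goes up by 3.9 kcal/mol, from -3.0 kcal/mol to 0.9 kcal/mol.

Now put the two transition states side by side. To follow how far a bond has come we use bond orders, and the bond orders are of Wiberg's kind, in the IAO basis, at B3LYP-D3(BJ)/def2-SVP. The transition state is early in both members.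

The methyl group stands on C3. The bond to ask about next is C1-C3, which joins that carbon to C1. For this bond, the share of its change in bond order that C1-C3 has made at the transition state of the hydrogen member, 28%, is smaller than that at the transition state of the methyl member, 37%. How do the two new bonds stand against each other in the methyl member? At the transition state of the methyl member, C1-C3 is further along than C8-O6. And what of C8-O6, at the other end of the ring, and of how evenly the two new bonds change? The two members are about the same in the share of its change in bond order that C8-O6 has made and the synchronicity, all at the transition state. Over both new bonds, the mean share of their change in bond order that the two forming bonds have made at the transition state of the methyl member, 27%, is larger than that at the transition state of the hydrogen member, 20%.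

That leaves the end of the step, the finished ring in each member. The reaction energy in electronic energy between the separate, relaxed molecules of the two sides at ωB97M-V/def2-TZVP//B3LYP-D3(BJ)/def2-SVP in the gas phase for the hydrogen member, -68.0 kcal/mol, is lower than that for the methyl member, -63.1 kcal/mol.

A last pair of barriers comes from the calculation that supplied the geometries. The barrier in electronic energy above the separated molecules at B3LYP-D3(BJ)/def2-SVP in the gas phase for the methyl member, -0.9 kcal/mol, is higher than that for the hydrogen member, -5.0 kcal/mol.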